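From `C[C:1]([CH3:6])=[CH:4]/[C:3](C)=[N:9]/c1ccc(Cl)cc1>>C[C:1](=[CH2:6])/[CH:4]=[C:3](/C)[NH:9]c1ccc(Cl)cc1`, the bond to be made is H6-N9 and the bond to be broken is H6-C6. The step drawn here, read from left to right, is a [1,5] sigmatropic shift of hydrogen from a methyl group, cis to the imine carbon and facing the lone pair of nitrogen, to the nitrogen of a 1-azadiene, giving a dienamine. The reactant holds a chain of five heavy atoms, C6, C1, C4, C3 and N9, with a double bond at C1-C4 and another at C3-N9, joined through the single bond C4-C3. C1 carries two methyl groups: one is unlabelled, and the other is C6, which holds H6 and two other hydrogens. C4 bears one hydrogen. C3 bears a methyl group as well as N9. N9 bears a phenyl ring, and on that ring a chlorine stands para to the nitrogen. The product is new in four bonds: C6-C1 rises to a double bond, C4-C3 rises to a double bond, and C1-C4 and C3-N9 each drop to a single bond. C6 is now a methylene end with two hydrogens, and N9 now bears the former H6 in a new N-H bond. The geometries come from B3LYP-D3(BJ)/def2-SVP; the barriers, electronic energies in the gas phase, count from the reactant at its lowest located minimum. This step's barrier is 24.9 kcal/mol at B3LYP-D3(BJ)/def2-SVP and 26.6 kcal/mol at B3LYP-D3(BJ)/def2-TZVP: it moves by +1.7 kcal/mol. That move has a median of +1.8 kcal/mol in its class (193 steps computed alike) and runs from +1.5 kcal/mol to +2.7 kcal/mol in eight of ten: this step lies inside that span. The B3LYP-D3(BJ)/def2-TZVP barrier of a next step computed alike is estimated from its B3LYP-D3(BJ)/def2-SVP barrier by adding the class's median, and 0.9 kcal/mol is the allowance: of the steps counted, eight of ten or more bear that out. Left as they are, this step's two barriers are 1.7 kcal/mol apart; the class's median added gives a sum of 26.7 kcal/mol, 0.1 kcal/mol away: within the allowance. The 193 steps counted include this step.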